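`c1c[n:3]([CH3:7])[n:2]n1`

A: The ring in which the bonds change has three atoms: C7, N2 and N3. In the reactant `c1c[n:3]([CH3:7])[n:2]n1` the methyl carbon C7 sits on N3, and N3 is bonded to N2 inside the five-membered ring. In the product `c1c[n:3][n:2]([CH3:7])n1` the same methyl group sits on N2.

B: So the list of bonds is short. C7-N2 forms, C7-N3 breaks. The bond between the two nitrogens is drawn on both sides. What sits next to the reacting atoms?

A: N3 has a ring carbon as its other neighbour, while N2 has the third ring nitrogen. C7 carries three hydrogens and nothing else.

B: Then the geometry at the saddle point. How far is C7 from each nitrogen there?

A: For scale, the calculation gives a C7-N3 distance of 1.45 Å in the reactant as the data set optimised it and a C7-N2 distance of 1.45 Å in the product as the data set optimised it. At the saddle point it finds that C7-N2 at the transition state, 1.94 Å, and C7-N3, 1.95 Å, are about the same.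

B: Lengths are one measure. What do the bond orders show, and how are they defined?

A: For the definitions, bond orders are Wiberg bond orders in the IAO basis and charges are IAO charges, at B3LYP-D3(BJ)/def2-SVP on the data set's geometries. The calculation gives C7-N2 with a bond order of 0.42 at the transition state and C7-N3 with a bond order of 0.43.

B: And as shares of each bond's change?

A: By the calculation, C7-N2 has made 42% of its change in bond order, and C7-N3 has made 57% of its change in bond order. For the pair, on average the two forming and breaking bonds stand at 50% of their change in bond order.

B: Does the saddle point look like the reactant or like the product?

A: By that measure, this is a central transition state.

B: Where does charge sit on the nitrogen that gives up the methyl group?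

A: The calculation gives N3 with a charge of 0.04 e in the reactant as the data set optimised it and then N3 with a charge of -0.17 e at the transition state.

B: Is the vibration at the saddle point what a methyl shift asks for?

A: The calculation gives a single imaginary frequency of 635i cm-1.

B: Now the energies. Which convention do you use?

A: Throughout, energies are given in electronic energy with zero-point energy at B97-D3/def2-mSVP in the gas phase, unless something else is named, and a barrier is counted from the reactant as the data set optimised it. The energies at B97-D3/def2-mSVP are those of the data set of Grambow, Pattanaik and Green; the set checked that the motion of the imaginary mode fits the bonds that change and reports no path followed down from the saddle point; bond orders, charges and any energy named at B3LYP-D3(BJ)/def2-SVP are ours, on the data set's geometries.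

B: How high is the barrier?

A: The calculation gives a barrier of 58.0 kcal/mol in electronic energy with zero-point energy at B97-D3/def2-mSVP in the gas phase (above the reactant as the data set optimised it).

B: How do the two sides compare?

A: The calculation gives a reaction energy of -4.5 kcal/mol in electronic energy with zero-point energy at B97-D3/def2-mSVP in the gas phase (between the two sides as the data set optimised them).

B: And the way back?

A: For the back reaction the calculation gives a 62.5 kcal/mol reverse barrier in electronic energy with zero-point energy at B97-D3/def2-mSVP in the gas phase (above the product as the data set optimised it).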